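A forecaster facing this step could see the drawn structures, the bonds that change, the level and the medium; it could see no number of the calculation, neither an energy nor a distance. The reaction as drawn is `C[N:7]([Cl:9])[B-:5]1([c:2]2cccnc2)OCCO1>>C[N:7]([B:5]1OCCO1)[c:2]1cccnc1.[Cl-:9]`. As drawn, from left to right, this step is a shift of carbon from boron to nitrogen with loss of chloride. On the left, B5 carries four groups: the pyridine ring through C2, the nitrogen N7 and the two oxygens of the cyclic diol ester. That boron bears the formal negative charge of the reactant. Besides its bond to B5, N7 carries a methyl group and the chlorine Cl9. On the right, the pyridine ring stands on N7, B5 carries three groups, and the chlorine appears as free chloride. The cyclic ester is a five-membered ring on both sides. The list of changes is short: C2-N7 forms, C2-B5 breaks and N7-Cl9 breaks. The drawing alone gives neither the geometry of the saddle point nor its height.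

The forecaster reasoned that a nitrogen with a good leaving group beside an anionic boron would be set up to take the ring from B5 as chloride departs. It reasoned that the pi system of the ring should engage N7 early through a bridged geometry. The forecaster expected C2 to need no long detachment from boron before bonding to nitrogen set in. The forecaster judged that a neutral trigonal boron and a strong carbon-nitrogen bond should make the conversion strongly downhill. The forecaster concluded that a downhill step with a good leaving group and anionic drive should have an early transition state. It reasoned that the same features should keep the barrier down. At the saddle point, C2-B5 was thought to be only moderately stretched from a normal borate length. The N7-Cl9 bond was expected to be clearly extended, with chloride on its way out and yet to be released.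

The calculated path comes next. Along it, the path runs in one stage. Two structures fix the boron side: a C2-B5 distance of 1.64 Å at the reactant end of the path and then a C2-B5 distance of 1.74 Å at the transition state. The forecast of 1.85 Å for C2-B5 turned out 0.11 Å too long, which counts as a hit. At the chlorine end, the optimised geometries have an N7-Cl9 distance of 1.82 Å at the reactant end of the path and then an N7-Cl9 distance of 2.42 Å at the transition state. As to that bond, the forecast of 2.25 Å for N7-Cl9 turned out 0.17 Å too short. There remains the new bond to nitrogen. The computed path has a C2-N7 distance of 2.16 Å and a C2-N7 distance of 1.40 Å at the product end of the path.

For the next questions, the charges are IAO charges and the bond orders are of Wiberg's kind, in the IAO basis, at B3LYP-D3(BJ)/ma-def2-SVP (with p functions on hydrogen). How far has each bond come at the saddle point? The optimised structure carries C2-N7 with a bond order of 0.28 at the transition state, C2-B5 with a bond order of 0.61 and N7-Cl9 with a bond order of 0.36. The bond order of C2-B5 at the transition state, 0.61, is larger than that of N7-Cl9, 0.36. Expressed as progress, C2-N7 stands at 24% of its change in bond order at the transition state, while C2-B5 stands at 29% of its change in bond order. N7-Cl9 stands at 60% of its change in bond order. The three forming and breaking bonds have made 38% of their change in bond order on average, with a synchronicity of 0.70 at the transition state. At the transition state, N7-Cl9 is further along than C2-N7, and at the transition state, C2-B5 is less advanced than N7-Cl9. Regarding the place of the saddle point on the path, the blind forecast that the transition state would be early holds: this is an early transition state.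

The charges can be read atom by atom. On chlorine the calculation has Cl9 with a charge of -0.12 e at the reactant end of the path and Cl9 with a charge of -0.66 e at the transition state. At the nitrogen stand N7 with a charge of -0.35 e at the reactant end of the path and N7 with a charge of -0.21 e at the transition state. The migrating carbon appears as C2 with a charge of -0.13 e at the reactant end of the path and C2 with a charge of -0.08 e at the transition state. The boron appears as B5 with a charge of 0.37 e at the reactant end of the path and B5 with a charge of 0.41 e at the transition state.

Energies are the last question. For them, unless something else is named, barriers are counted from the reactant at its lowest located minimum and given in electronic energy, in a conductor-like polarizable continuum model of tetrahydrofuran, at ωB97M-V/def2-TZVP//B3LYP-D3(BJ)/ma-def2-SVP (with p functions on hydrogen); the geometries were optimised in that medium too. The step as a whole comes with a reaction energy of -59.8 kcal/mol at ωB97M-V/def2-TZVP//B3LYP-D3(BJ)/ma-def2-SVP (with p functions on hydrogen) in a conductor-like polarizable continuum model of tetrahydrofuran, in electronic energy, between the separate, relaxed molecules of the two sides. The continuum also enters the height of the climb: the barrier, counted from the reactant at its lowest located minimum, falls by 5.9 kcal/mol on the way from the gas phase into a conductor-like polarizable continuum model of tetrahydrofuran, at B3LYP-D3(BJ)/ma-def2-SVP (with p functions on hydrogen), both on the geometries optimised in a conductor-like polarizable continuum model of tetrahydrofuran, in electronic energy. How high is the saddle point itself? In the calculation, the barrier in electronic energy above the reactant at its lowest located minimum in a conductor-like polarizable continuum model of tetrahydrofuran, always with the saddle point and the minima on both sides as optimised at B3LYP-D3(BJ)/ma-def2-SVP (with p functions on hydrogen), comes to 12.4 kcal/mol at B3LYP-D3(BJ)/ma-def2-SVP (with p functions on hydrogen), 14.9 kcal/mol at B3LYP-D3(BJ)/def2-TZVP, 23.2 kcal/mol at M06-2X/def2-TZVP, 20.8 kcal/mol at ωB97X-D/def2-TZVP and 22.3 kcal/mol at ωB97M-V/def2-TZVP. The blind forecast of 14.0 kcal/mol for the barrier in electronic energy above the reactant at its lowest located minimum at ωB97M-V/def2-TZVP//B3LYP-D3(BJ)/ma-def2-SVP (with p functions on hydrogen) in a conductor-like polarizable continuum model of tetrahydrofuran turned out 8.3 kcal/mol too low.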